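Student: In `[H]/N=[C:3](N)/[C:9](C)=[C:1](/N)[CH:8]=[O:7]>>[O+:7]#[C-:8].C[C:9]#[C:1]N.[H]/N=[CH:3]\N`, one molecule gives three. Which bonds change, and how far has each come at the saddle point?

Tutor: Read the reactant `[H]/N=[C:3](N)/[C:9](C)=[C:1](/N)[CH:8]=[O:7]` as drawn. C1 and C9 are joined by a double bond. C1 bears an amino group and the aldehyde carbon C8, which holds H8 and the oxygen O7. C9 bears a methyl group and C3, the carbon of an amidine group with its imine nitrogen and its amino nitrogen. The products are `[C-]#[O+]`, `CC#CN` and `[H]/N=C\N`.

Now list the changes. The bond C3-H8 forms. The bond C8-H8 breaks. C3-C9 breaks, and C1-C8 breaks too. That frees C8 and O7 as carbon monoxide, leaves C1 and C9 in an alkyne that keeps the amino and methyl groups, and puts H8 on the amidine carbon. The reacting atoms C3, C9, C1, C8 and H8 form a ring of five atoms at the transition state.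

Where does H8 sit between its two carbons? The calculation gives a clear reply: C3-H8 at the transition state, 1.18 Å, is shorter than C8-H8, 1.60 Å. And how do the two breaking carbon-carbon bonds compare? In the same geometry, C1-C8 at the transition state, 1.75 Å, is shorter than C3-C9, 2.23 Å.

Lengths of different kinds of bond are awkward to weigh against each other, so a common measure helps. Here by bond order is meant the Wiberg bond order in the IAO basis, by charge the IAO charge, at B3LYP-D3(BJ)/def2-SVP on the data set's geometries. For the hydrogen shift the calculation gives these shares: C3-H8 stands at 72% of its change in bond order at the transition state, and C8-H8 stands at 73% of its change in bond order. For the carbon-carbon bonds it finds that C3-C9 stands at 72% of its change in bond order, and C1-C8 stands at 38% of its change in bond order. On the two bonds to C8: C8-H8 is further along than C1-C8 at the transition state. On the pair of carbon-carbon bonds: C3-C9 is further along than C1-C8 at the transition state. How even is the whole set of changes? The calculation gives a synchronicity of 0.87 at the transition state, and on average the four forming and breaking bonds stand at 64% of their change in bond order at the transition state. Which side does the saddle point look like? By the calculation, this is a late transition state.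

Only now do energies come in, and a convention is needed for them: energies are given in electronic energy at B3LYP-D3/TZVP in the gas phase, unless something else is named, and a barrier is counted from the reactant as the data set optimised it on its own. The energies are the RGD1 data set's own, at B3LYP-D3/TZVP; the set assigned the saddle point to this reaction with a trained classifier and reports no path followed from it at a DFT level; bond orders and charges are ours, at B3LYP-D3(BJ)/def2-SVP on the data set's geometries. How high is the climb? The calculation gives a barrier of 97.1 kcal/mol in electronic energy at B3LYP-D3/TZVP in the gas phase (above the reactant as the data set optimised it on its own). How do the two sides compare? It gives a reaction energy of 52.8 kcal/mol in electronic energy at B3LYP-D3/TZVP in the gas phase (between the molecules of the two sides, each as the data set optimised it on its own). For the way back, in which the three products recombine, it gives a reverse barrier of 44.3 kcal/mol in electronic energy at B3LYP-D3/TZVP in the gas phase (above the separate products, each as the data set optimised it on its own).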